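In `C[c:3]1[cH:8][c:2](O)[nH][cH:1]1>>C[C:3]1=[CH:8][C@@:2]2(O)N[C@@H:1]12`, the bond to be made is C2-C1, and the bonds to be given up are those of the aromatic ring, each of which stays as a link at a new order. In this step, as in every member of its class, a carbon-carbon bond forms, an aromatic carbon-carbon bond becomes a double bond, two aromatic carbon-carbon bonds become single bonds and two aromatic carbon-nitrogen bonds become single bonds; the members are steps that start from one molecule, all from two public data sets and recomputed here. The class takes in which changing bonds share an atom and leaves out all else in a structure; in size the members go up to 9 non-hydrogen atoms. The reactant is a neutral pyrrole, a five-membered ring of C1, C2, C3, C8 and a nitrogen that bears a hydrogen. C2 stands next to the nitrogen and bears a hydroxyl group, and C1, on the nitrogen's other side, bears a hydrogen. C3 carries a methyl group, and C8, between C2 and C3, bears a hydrogen. C1 and C2 are linked on one side through the nitrogen alone and on the other through C3 and C8. C2-C1 forms across the ring. C2-C8 drops to a single bond, C3-C1 drops to a single bond, and C3-C8 rises to a double bond. The product is bicyclic: the new C2-C1 bond is shared by a three-membered ring of C1, C2 and the nitrogen and by a four-membered ring of C1, C2, C3 and C8, which holds the double bond. C2 now has four bonds to non-hydrogen atoms, one of them to the hydroxyl oxygen, and C1 has three such bonds and its hydrogen. In this class one molecule passes through the saddle point; level, geometries and harmonic frequencies: B3LYP-D3(BJ)/def2-SVP; an ideal gas, 298.15 K, 1 atm; barriers count from the minimum at the reactant end of the path. To the electronic barrier are added the changes in zero-point energy and thermal enthalpy and the entropy term, which is minus the temperature times the change in entropy. This step's barrier is 96.5 kcal/mol in electronic energy and 93.5 kcal/mol in free energy: a correction of -3.0 kcal/mol. 58 steps counted for the class: a median correction of -1.8 kcal/mol, four in five between -2.8 kcal/mol and -0.9 kcal/mol; this step's correction lies under that range. A margin of 1.0 kcal/mol around the electronic barrier less 1.8 kcal/mol took in at least four in five of these steps: keep it for a further step. Tried on this step: 96.5 kcal/mol with 1.8 kcal/mol taken off comes to 94.7 kcal/mol; the calculation gives 93.5 kcal/mol: 1.2 kcal/mol off, outside the margin.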